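Both sides of this step keep the same frame: the methoxy coumarin, the ether oxygen on it, the cyclohexane ring and the ligands on the metal. I write the step out: `COc1cc(O[C@@H]2CCCC[C:6]2=[O:1])c2c(C)cc(=O)oc2c1.[RuH:5]<-1<-2<-3<-4<-5<-6(<-[cH]7[cH]5[cH]1[cH]4[cH]3[cH]72)[N](S(c1ccc(C)cc1)(=O)=O)CC[NH2:3]6>>COc1cc(O[C@@H]2CCCC[C@H:6]2[OH:1])c2c(C)cc(=O)oc2c1.[Ru:5]1<-2<-3<-4<-5<-6([NH:3]CC[N]1S(=O)(c1ccc(C)cc1)=O)<-[cH]1[cH]6[cH]2[cH]5[cH]3[cH]41`

I read the metal first. The ligands on Ru5 at the start include benzene and a tosylated ethylenediamine. Ru5 also carries H5, and N3 beside it carries H3. C6-O1 is the ketone.

The step is the reduction of a carbonyl group by a ruthenium hydride and the amine bound beside it. As drawn, C6-H5 and O1-H3 form, and Ru5-H5 and N3-H3 break.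

The neural network potential OrbMol v2 supplied both energies and geometries. At the start and at the end the two molecules form one complex.

The forecaster had the structures, the type of step, the method and a remark on the start, and no number. The forecaster saw a hydride on the metal beside a protic hydrogen on nitrogen, and it reasoned that this pair suited the carbonyl well, with H3 reaching O1 while H5 crossed to C6 through a ring, and with the ketone kept off the metal. It expected a concerted but uneven transfer, the hydride well ahead and the proton following late. It judged that the tosyl group made the metal less hydridic yet stabilised the amido product, while the benzene added little crowding. It reasoned that the aryloxy oxygen beside C6 made that carbon more electrophilic, which helped hydride delivery despite the hindered ring. It expected a low barrier from a hydrogen-bonded start, the charge separation being offset by the contact between H3 and O1. It judged the overall change to be slightly uphill, with the lost carbon-oxygen pi bond and metal hydride set against strong new bonds to hydrogen and an alcohol still held to the amido nitrogen. At the saddle it expected a long C6-H5 and a moderately stretched Ru5-H5.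

Now I open the calculated path. At the saddle point the hydride lies nearer to carbon than to the metal but still bridges both, and the proton is on the move. I take the hydride first. C6-H5 is 1.20 Å in the transition state. The guess for C6-H5 in the transition structure, 1.55 Å, turned out 0.35 Å too long. At the saddle point Ru5-H5 reads 1.88 Å. The forecast of 1.74 Å for Ru5-H5 at the transition state ended up 0.14 Å too short.

Then I take the proton. N3-H3 is 1.20 Å in the transition state, and O1-H3 is 1.31 Å in the transition state. I check the rest of the ring. O1-C6 is 1.34 Å at the saddle point, and Ru5-N3 is 2.08 Å at the saddle point. At the saddle point the angle Ru5-H5-C6 comes to 144°, and at the saddle point the angle N3-H3-O1 comes to 164°. No bond lengths are given for the start and the end, as too few were checked.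

I turn to the energies. OrbMol v2 imitates ωB97M-V/def2-TZVPD, and a small network taught at that level on similar steps corrected the electronic energies. Electronic energies hold no zero-point energy, and a hydrogen moves in this step. Barriers are counted from the starting form, in gas-phase electronic energy. I find a climb of 17.1 kcal/mol to the saddle point. A single arrangement and conformer of the partners was followed, and a lower one is not ruled out. The guess for the barrier, 8.0 kcal/mol, came out 9.1 kcal/mol too low.

The step ends 2.9 kcal/mol above its start. The guess for the end minus the start, 3.0 kcal/mol, proved 0.1 kcal/mol too high. I also note a return barrier of 14.2 kcal/mol.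

A stop on the way, at an ion pair in which only the hydride has moved, is not ruled out by this method, and it would mean a second saddle point. Just this step of the cycle was computed.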